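`Fc1ccc([N:4]=[N+:7]=[N-:9])cc1.O=[N+]([O-])[CH:5]=[CH2:6]>>O=[N+]([O-])[C@@H:5]1[N:9]=[N:7][N:4](c2ccc(F)cc2)[CH2:6]1`

`Fc1ccc([N:4]=[N+:7]=[N-:9])cc1.N#CC[CH:5]=[CH2:6]>>N#CC[C@H:5]1[N:9]=[N:7][N:4](c2ccc(F)cc2)[CH2:6]1`

Taken from left to right as drawn, each of the two reactions is a 1,3-dipolar cycloaddition of an azide to an alkene.

One group is swapped between the two drawings: the group on C5 is a nitro group in the nitro member and a cyanomethyl group in the cyanomethyl member. On the left-hand side of each reaction stand two separate molecules. One is the same aryl azide in both, a para-fluorophenyl ring carrying the chain N4, N7, N9, with the ring on N4, a positive formal charge on N7 and a negative one on N9. The other is an alkene, C5 doubly bonded to C6, with C6 a bare methylene end and C5 carrying the group. On the right-hand side of each stands one molecule with a five-membered ring made of N4, N7, N9, C5 and C6. No link between two atoms is drawn as broken. Two new bonds close the ring: N4-C6 forms, and N9-C5 forms. C6-C5 and N4-N7 each drop to a single bond, and the formal charges on N7 and N9 are gone. In the nitro member the nitrogen of the nitro group is bonded straight to C5, on the left-hand side to an alkene carbon and on the right-hand side to a ring carbon bonded to N9. In the cyanomethyl member a methylene carbon stands on C5 on both sides, and the cyano group sits one carbon further off.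

The structures of reactants and products were optimised once, at B3LYP-D3(BJ)/def2-SVP, and their harmonic frequencies come from that level too; a difference of 1.0 kcal/mol or less is too close to call; above that, the lower reaction energy is the more negative or less positive one; one definition serves both members: right-hand side less left-hand side, taken between the separate, relaxed molecules of the two sides; what is compared throughout is the reaction energy at B3LYP-D3(BJ)/def2-SVP in the gas phase; in the zero-point-corrected energy each molecule's electronic energy is raised by the zero-point energy of its harmonic vibrations. In electronic energy the nitro member shows a reaction energy of -26.6 kcal/mol, the cyanomethyl member one of -28.9 kcal/mol; the two differ by 2.3 kcal/mol, with the cyanomethyl member the lower. The nitro member's reaction energy in the zero-point-corrected energy amounts to -22.6 kcal/mol, the cyanomethyl member's to -24.8 kcal/mol, so that the cyanomethyl member lies 2.2 kcal/mol lower. Subtracting the nitro member's reaction energy from the cyanomethyl member's gives the energy of a formal exchange: the cyanomethyl member's reaction forwards, the nitro member's backwards. On going from electronic energy to the zero-point-corrected energy the reaction energy of the nitro member shifts by +4.0 kcal/mol, the one of the cyanomethyl member by +4.1 kcal/mol; with its sign, the difference is -2.3 kcal/mol before and -2.2 kcal/mol after the change, 0.1 kcal/mol apart. For 837 counted pairs from 758 reactions of the class, the median shift of a reaction energy is 4.0 kcal/mol in size, the median change of a difference 0.2 kcal/mol; eight in ten differences change by 0.4 kcal/mol or less; ranking is possible in electronic energy for 574 pairs: in the zero-point-corrected energy the ranking comes out the same in 556, opposite in none, too close to call in 18; this pair is one of the pairs counted for the class. For a pair of the class that was not counted, the difference in electronic energy serves as the estimate in the zero-point-corrected energy, to within 0.4 kcal/mol eight times out of ten; in 556 of the 574 ranked pairs the lower member stays the same; single reaction energies are shifted at least twice as much, 4.0 kcal/mol against 0.2 kcal/mol in the median; agreement between the two settings is counted; the accuracy of the harmonic treatment is a separate matter. Held against that rule, this pair's difference changes by 0.1 kcal/mol, within the rule's 0.4 kcal/mol; the ranking is the same both times: the cyanomethyl member lies lower in electronic energy and in the zero-point-corrected energy.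

How often such an estimate holds was counted on some computed cases of the class; for further cases it may hold less often.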